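The drawn structures are `C(C(Nc1nc(NC)nc(n1)-n1ncnc1)(CC)[C:1]#[CH:9])C.C1CCC(CC1)[N:8]=[N+:6]=[N-:4]>>N(C(CC)([c:1]1[n:4][n:6][n:8]([cH:9]1)C1CCCCC1)CC)c1nc(nc(-n2ncnc2)n1)NC`. In kind, the step is a cycloaddition of an azide to a terminal alkyne that gives the 1,4-triazole. In the substrate the alkyne carbons are C1 and C9. C9 carries the hydrogen, and C1 carries a carbon with two ethyl groups and an amino nitrogen. That nitrogen is joined to a six-membered ring of alternating carbon and nitrogen atoms. This ring also bears a methylamino group and a five-membered ring attached through one of its nitrogens. In the cyclohexyl azide N8 carries the cyclohexyl ring, N6 is the central nitrogen and N4 is the terminal one. In the product C9-N8 and C1-N4 are new bonds, and C1, C9, N8, N6 and N4 make up the triazole ring.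

The forecaster was given the structures, the bonds that change, the method and what was asked, but no number. It pictured a single early transition state. It expected the cost to lie in bending the azide and the alkyne and not in charge separation. The forecaster judged the group on C1 to be only weakly withdrawing, so that it would give little electronic help. The forecaster expected that group to hinder C1. The slim terminal nitrogen N4 should limit that penalty on its approach. The forecaster assumed an easy contact between the cyclohexyl group on N8 and the unhindered hydrogen on C9. Dispersion between the large substrate and the cyclohexyl ring should bring the apparent barrier down. A weak contact of the amino hydrogen with the azide might help further. The forecaster concluded on a figure for the barrier from these points. Both forming bonds should be long at such a transition state. The forecaster expected C1-N4 to be slightly longer because of the quaternary neighbour at C1, and it expected C9-N8 at the open terminal carbon to be slightly shorter.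

A neural network potential named OrbMol v2 gave both energies and geometries. The potential imitates ωB97M-V/def2-TZVPD. A small network taught on related steps at the potential's target DFT level corrected both geometries and energies. The measure is gas-phase electronic energy, from the separated molecules. Now the height of the step. The computation returns a barrier that comes to 14.0 kcal/mol. The blind forecast of 16.0 kcal/mol for the barrier ended up 2.0 kcal/mol too high. The step as drawn carries an energy of reaction of -78.8 kcal/mol between the separate, relaxed molecules of both sides. A single starting conformer stands behind the barrier.

The bonds come next. Charges and Wiberg bond orders are those of GFN2-xTB. The two new bonds show a C9-N8 bond order of 0.27 at the saddle point and a C1-N4 bond order of 0.27. The link between the alkyne carbons shows a C9-C1 bond order of 2.58. Within the azide chain the optimised structure has an N8-N6 bond order of 1.47 and an N6-N4 bond order of 2.08. In the product the new bonds have C9-N8 at 1.35 Å at the product end and a C1-N4 distance of 1.36 Å at the path's end. The saddle point has C9-N8 measuring 2.13 Å. The guess of 2.12 Å for C9-N8 proved 0.01 Å too short. For the bond at C1 there is a C1-N4 distance of 2.16 Å at the transition state. The forecast of 2.20 Å for C1-N4 was 0.04 Å too long.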